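`O=c1o[cH:1][cH:5][cH:9][cH:2]1.c1ccc(C[CH:7]=[CH2:8])cc1>>O=C1O[C@H:1]2[CH:5]=[CH:9][C@@H:2]1[C@H:7](Cc1ccccc1)[CH2:8]2`

`O=c1o[cH:1][cH:5][cH:9][cH:2]1.Cc1ccc([CH:7]=[CH2:8])cc1>>Cc1ccc([C@H:7]2[C@@H:2]3C(=O)O[C@@H:1]([CH:5]=[CH:9]3)[CH2:8]2)cc1`

The two reactions drawn here belong to one class: read from left to right, each is a Diels-Alder reaction of a 2-pyrone with an alkene.

One change separates the two: the group on C7. The benzyl member carries a benzyl group there, with a methylene carbon standing between C7 and the phenyl ring; the 4-methylphenyl member has its aromatic ring bonded straight to C7. Note for later: the changed group sits directly on a reacting atom. C7 is one end of the alkene C7-C8, and C8, the other end, is a bare methylene in both members.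

The other partner is the same pyrone in both: a six-membered ring of five carbons and one oxygen, with a carbonyl carbon attached to the ring oxygen. Going round from the ring oxygen: C1, C5, C9, C2, then back to the carbonyl carbon. That stretch of four carbons, C1 to C2, is the diene.

Two bonds form, C2-C7 and C1-C8, and no bond breaks as drawn. C7-C8, C2-C9 and C5-C1 each drop to a single bond, and C9-C5 rises to a double bond.

Product, both members: a bridged bicyclic lactone with C1 and C2 as bridgeheads. One bridge is the ester unit, ring oxygen plus carbonyl carbon; one is C5 and C9; one is C7 and C8. The benzyl or 4-methylphenyl group stays on C7, now a ring carbon next to C2, and C8 is a ring methylene next to C1.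

The energies in both media rest on the geometries optimised in the gas phase; the numbers compared are electronic energies at B3LYP-D3(BJ)/def2-SVP; at 1.0 kcal/mol or less a gap counts as too close to call; for either member a barrier is the height above the separated molecules.

In the gas phase the barrier is 16.4 kcal/mol for the benzyl member and 13.3 kcal/mol for the 4-methylphenyl member, a gap of 3.1 kcal/mol with the 4-methylphenyl member as the lower.

The barriers in a conductor-like polarizable continuum model of toluene are 16.3 kcal/mol for the benzyl member and 13.3 kcal/mol for the 4-methylphenyl member: the two lie 3.0 kcal/mol apart, and the 4-methylphenyl member has the lower barrier.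

With the change of medium the benzyl member's barrier moves by -0.1 kcal/mol and the 4-methylphenyl member's by 0.0 kcal/mol; taken as the 4-methylphenyl member's barrier less the benzyl member's, the gap is -3.1 kcal/mol in the gas phase and -3.0 kcal/mol in the conductor-like model of toluene, a move of 0.1 kcal/mol.

Over 178 counted pairs, made of 125 reactions of this class, the sizes of the moves have these medians: 0.3 kcal/mol for a barrier, 0.3 kcal/mol for a gap; for eight of ten gaps the move is 0.6 kcal/mol or less; the order that is called in the gas phase, in 128 pairs, stands in the conductor-like model of toluene in 120, is turned round in none and is too close to call in 8; this pair is among those counted.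

When a further pair of the class is taken up, carry the gap over from the gas phase to the conductor-like model of toluene unchanged and allow 0.6 kcal/mol, which covers eight cases of ten; a single barrier moves no further here than a gap: 0.3 kcal/mol in the median against 0.3 kcal/mol; what is counted is how the change of medium carries through a pair, not the error of the continuum model.

The gap of this pair moves by 0.1 kcal/mol, which lies within the 0.6 kcal/mol of eight in ten; the order of the two holds, with the 4-methylphenyl member the lower in the gas phase as in the conductor-like model of toluene.

How often such an estimate holds was counted on some computed cases of the class; for further cases it may hold less often.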